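How high is the climb to open this four-membered ring, and what does the molecule look like at the top?

Let us go slowly, and start with what the forecaster could see: the drawn step, `C[C:6]1=[C:8](C)[C@H:7](c2ccoc2)[C:2]1=O>>C[C:6](/[C:8](C)=[CH:7]\c1ccoc1)=[C:2]=O`, along with the bonds that change, the level and the medium. It could see no number of the calculation, neither an energy nor a length.

The step drawn here, read from left to right, is an electrocyclic ring opening of a cyclobutenone to a vinylketene.

Read the left side atom by atom. The four-membered ring holds the carbonyl carbon C2, then C7, which carries a hydrogen and the furyl group, and the alkene carbons C6 and C8, each with a methyl group. On the right side that ring is gone. C2-C7 breaks, C2-C6 rises to a double bond, C8-C7 rises to a double bond, and C6-C8 drops to a single bond. C2 now stands between C6 and the oxygen in a ketene unit, and C7 keeps the furyl group on its new double bond to C8.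

Here is how the forecaster reasoned from those structures. The forecaster reasoned that opening the four-membered ring would be the main driving force. It reasoned that the furyl group on C7 should ease the climb by stabilising the allylic-type character developing there. It thought the methyl groups on C6 and C8 would mildly stabilise the delocalised transition state and the developing ketene. It judged that the barrier should be typical of aryl-substituted cyclobutenone openings, with some acceleration from the furyl ring. The forecaster expected the step to be roughly thermoneutral or slightly endothermic in electronic energy, since the ketene and the conjugated diene would gain about what the lost ring bond would cost. The forecaster concluded that the transition state should be central, neither very early nor very late. The forecaster pictured C2-C7 at the transition state as stretched well beyond a normal single bond, with overlap still retained.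

Now we can turn to the calculation, beginning with the height of the climb. What follows is electronic energy at ωB97M-V/def2-TZVP on geometries from B3LYP-D3(BJ)/def2-SVP in the gas phase wherever nothing else is named, with each barrier counted from the minimum at the reactant end of the path.

In the calculation, the barrier in electronic energy above the minimum at the reactant end of the path in the gas phase, always with the saddle point and the minima on both sides as optimised at B3LYP-D3(BJ)/def2-SVP, comes to 28.0 kcal/mol at B3LYP-D3(BJ)/def2-SVP, 29.3 kcal/mol at B3LYP/6-31G(d), 31.2 kcal/mol at M06-2X/6-311+G(d,p), 30.0 kcal/mol at PBE0-D3(BJ)/def2-TZVP and 32.2 kcal/mol at ωB97M-V/def2-TZVP.

The blind forecast of 25.0 kcal/mol for the barrier in electronic energy above the minimum at the reactant end of the path at ωB97M-V/def2-TZVP//B3LYP-D3(BJ)/def2-SVP in the gas phase was 7.2 kcal/mol too low.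

For the step as a whole, the calculation gives a 6.2 kcal/mol reaction energy in electronic energy between the minima at the two ends of the path at ωB97M-V/def2-TZVP//B3LYP-D3(BJ)/def2-SVP in the gas phase.

What does a continuum around the molecule do to that barrier?

Going from the gas phase to a conductor-like polarizable continuum model of toluene at B3LYP-D3(BJ)/def2-SVP, in electronic energy, moves the barrier, counted from the minimum at the reactant end of the path, by 0.7 kcal/mol, which counts as about the same.

Going from the gas phase to the SMD (solvation model based on density) continuum model of toluene at B3LYP-D3(BJ)/def2-SVP, in electronic energy, raises the barrier, counted from the minimum at the reactant end of the path, by 1.2 kcal/mol.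

Going from the gas phase to a conductor-like polarizable continuum model of acetonitrile at B3LYP-D3(BJ)/def2-SVP, in electronic energy, raises the barrier, counted from the minimum at the reactant end of the path, by 1.2 kcal/mol.

Going from the gas phase to the SMD (solvation model based on density) continuum model of acetonitrile at B3LYP-D3(BJ)/def2-SVP, in electronic energy, raises the barrier, counted from the minimum at the reactant end of the path, by 1.4 kcal/mol.

Now look at the structure at the top of the climb. The optimised saddle point has a single imaginary frequency of 510i cm-1.

The bond that breaks begins with C2-C7 measuring 1.58 Å at the reactant end of the path and arrives at C2-C7 measuring 2.15 Å at the transition state.

The forecast of 2.12 Å for C2-C7 was 0.03 Å too short, which counts as a hit.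

Two further quantities describe this structure. The charges are IAO charges and the bond orders are of Wiberg's kind, in the IAO basis, at B3LYP-D3(BJ)/def2-SVP.

At one end of the breaking bond stands C2 with a charge of 0.37 e at the reactant end of the path, and the same atom shows C2 with a charge of 0.40 e at the transition state.

At its other end stands C7 with a charge of -0.17 e at the reactant end of the path, and that atom shows C7 with a charge of -0.23 e at the transition state.

Around the four carbons, the saddle point has a bond order of 0.37 for C2-C7, beside a bond order of 1.32 for C2-C6.

The remaining two links of the set show a bond order of 1.28 for C8-C7 and a bond order of 1.36 for C6-C8.

Along the path the bonds change in one stage.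

C2-C7 stands at 61% of its change in bond order at the transition state.

Where, then, does this structure stand on the path?

The blind forecast that the transition state would be central does not hold: this is a late transition state.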